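`C=C[C:4](=O)[C:3](=[O:9])[NH:8]O`

The forecaster thought first of a carbon monoxide extrusion in which N8 would shift from one carbonyl carbon to the neighbouring one. The drawn structures set the frame. The reactant is `C=C[C:4](=O)[C:3](=[O:9])[NH:8]O`, and the products are `[O+:9]#[C-:3]` and `C=C[C:4](=O)[NH:8]O`. Between these pictures N8-C4 forms, C3-C4 breaks and N8-C3 breaks. C3, C4 and N8 make up a ring of three atoms at the saddle point, and C3 keeps only O9 in the product.

The forecaster reasoned that a shift within three atoms, with no outside nucleophile or base to assist, would be intrinsically costly. It thought that the nitrogen lone pair could help by feeding electron density into C4. The forecaster argued that the departing fragment would have to develop the triple bond of carbon monoxide while still partly attached, so that the barrier should stay high. The forecaster judged that the vinyl group would change this estimate only slightly. The forecaster assumed that the overall energy change would be small, since the bonds given up would be offset by the new bond to nitrogen and by the strengthening of the carbon-oxygen bond. The forecaster concluded that the transition state should therefore be central. For the geometry, C3-C4 was expected to be stretched beyond a single bond. N8-C3 was expected to be stretched by a smaller amount, since the forecaster pictured the nitrogen holding on to C3 until the new bond to C4 would be substantially made.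

The geometry of the three-membered ring comes next. The calculation places the saddle point at 1.69 Å for N8-C4 and 1.57 Å for C3-C4 and 1.84 Å for N8-C3 at the transition state. The forecast that N8-C3 would be stretched less than C3-C4 does not hold. A note on the electronic descriptors is needed: the bond orders are of Wiberg's kind, in the IAO basis and the charges are IAO charges, at B3LYP-D3(BJ)/def2-SVP on the data set's geometries. On these definitions the calculation gives an N8-C4 bond order of 0.62 at the transition state, a C3-C4 bond order of 0.80 and an N8-C3 bond order of 0.48. The two breaking bonds can be set side by side: the bond order of C3-C4 at the transition state, 0.80, is larger than that of N8-C3, 0.48. On how far each bond has come: N8-C4 has made 51% of its change in bond order at the transition state, C3-C4 has made 11% of its change in bond order, and N8-C3 has made 62% of its change in bond order. Across the ring, the three forming and breaking bonds have made 41% of their change in bond order on average, and the calculation gives a synchronicity of 0.63 at the transition state. For the bond that stays with the departing fragment the calculation gives a C3-O9 bond order of 2.18 at the transition state.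

The energies need their convention: the level is B3LYP-D3/TZVP in the gas phase and the energies are given in electronic energy, unless something else is named; a barrier is counted from the reactant as the data set optimised it on its own. The energies are the RGD1 data set's own, at B3LYP-D3/TZVP; the set assigned the saddle point to this reaction with a trained classifier and reports no path followed from it at a DFT level; bond orders and charges are ours, at B3LYP-D3(BJ)/def2-SVP on the data set's geometries. The calculation gives a barrier of 63.2 kcal/mol in electronic energy at B3LYP-D3/TZVP in the gas phase (above the reactant as the data set optimised it on its own). For the two sides it gives a reaction energy of 6.4 kcal/mol in electronic energy at B3LYP-D3/TZVP in the gas phase (between the molecules of the two sides, each as the data set optimised it on its own). For the back reaction, in which carbon monoxide is taken up again, it gives a reverse barrier of 56.7 kcal/mol in electronic energy at B3LYP-D3/TZVP in the gas phase (above the separate products, each as the data set optimised it on its own).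

The verdicts can now be taken item by item. On the height of the saddle point: the blind forecast of 58.0 kcal/mol for the barrier in electronic energy at B3LYP-D3/TZVP in the gas phase (above the reactant as the data set optimised it on its own) came out 5.2 kcal/mol too low. On where the saddle point lies between the two sides: the blind forecast that the transition state would be central holds: this is a central transition state. On the carbon-carbon bond of the ring: the blind forecast of 1.95 Å for C3-C4 at the transition state came out 0.38 Å too long. On the bond from nitrogen to the departing carbon: the forecast of 1.80 Å for N8-C3 came out 0.04 Å too short, which counts as a hit.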